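The ring of atoms in which the bonds change can be traced straight off the reaction as drawn: `CO/[CH:1]=[CH:3]/[CH2:6][O:8][C:5]#[N:9]>>CO[C@@H:1]([CH:3]=[CH2:6])[N:9]=[C:5]=[O:8]`. At the saddle point the reacting atoms form a ring of six, running C1, C3, C6, O8, C5, N9 and back to C1. The left side of the reaction is an open chain. A methoxy group sits on C1, and C1 shares a double bond, drawn E, with C3. C3 carries the methylene carbon C6, and C6 is tied to O8. O8 carries the cyano group, whose carbon is C5 and whose nitrogen is N9. The right side is an open chain as well. There C1 carries the methoxy group, one hydrogen, the vinyl group made of C3 and C6, and the nitrogen N9 of the isocyanate group, and it is drawn with one definite configuration.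

As drawn, from left to right, this step is a [3,3]-sigmatropic rearrangement of an allylic cyanate or thiocyanate to an isocyanate or isothiocyanate.

Walk around the ring bond by bond, as you would when checking a scheme. One bond forms and one bond breaks. N9-C1 forms: the terminal nitrogen of the cyano group ends up on the carbon that bears the methoxy group. O8-C6 breaks: the methylene carbon parts from its oxygen. The other four bonds of the ring stay in place and change their order. C3-C1 drops to a single bond. C6-C3 rises to a double bond, so the alkene has moved by one position along the three-carbon chain. C5-O8 rises to a double bond. N9-C5 is drawn triple on the left and double on the right. The oxygen O8 stays on C5 throughout, and the cyano carbon and nitrogen go across as one unit.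

Now the substituents at the reacting atoms. C1 is the one ring carbon with a group from outside the ring, the methoxy group, and that group stays on C1 from start to finish. C3 carries one hydrogen on both sides. C6 carries two hydrogens on both sides, and it ends as the terminal carbon of the vinyl group. O8, C5 and N9 bear nothing outside the ring. How far have N9-C1 and O8-C6 come at the saddle point?

A bond's progress is the share made of its change in Wiberg bond order from end to end of the path; the energies, electronic, in the gas phase, at B3LYP-D3(BJ)/def2-SVP, count from the minimum at the reactant end of the path. The barrier comes to 6.0 kcal/mol, the reaction energy to -27.2 kcal/mol. The saddle point in numbers: N9-C1 2.68 Å (bond order 0.09) and O8-C6 1.97 Å (bond order 0.37). On the mean the two forming and breaking bonds have come 32% of their way at the saddle point; the 162 steps of its class computed alike show a median of 38%, eight of ten between 34% and 41%: this step lies under the lower end of that span. Halved at the median of their reaction energies, -29.8 kcal/mol, these steps show a median of 36% at the saddle points of the more downhill half and of 40% in the other half: in this class the bonds have come less far at the saddle points of the more downhill steps; this step is of the less downhill half. Beside two other classes computed alike, from the most downhill on, each with its median reaction energy and the median of how far the bonds have come at its saddle points: 205 steps of the kind a 1,3-dipolar cycloaddition of a nitrile sulfide to an alkyne: -75.4 kcal/mol, 18%; this step's own class, 162 steps: -29.8 kcal/mol, 38%; 143 steps of the kind a [2+2] cycloreversion of a beta-lactone to a ketene and a carbonyl compound: +25.4 kcal/mol, 62%. On a next step of this step's class allow for 4 points to either side of the class's median: eight of ten or more of its steps lie within that; less far the more downhill that next step is.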